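Let us put the ring on the board, `N[CH:2]1C[N:7]=[N:9]C[C:8]1=O`, and begin where the forecaster began. The forecaster thought of a six-membered ring that would be snapped into two three-membered nitrogen rings. We can read the same off the drawing: in `N[CH:2]1C[N:7]1[N:9]1C[C:8]1=O` the two small rings are joined through N7 and N9. C2-C8 breaks. C2-N7 forms, and C8-N9 forms. N9-N7 is drawn double on the left and single on the right, so it drops to a single bond.

Now the reasoning toward the guesses. The forecaster pictured the event as a stretch of the carbon-carbon bond that would be rescued only at the very end by the closing of the two small rings. It reasoned that the product would be costly in every respect, with two three-membered rings made and the nitrogen-nitrogen pi bond given up. The forecaster argued that the amino group on one carbon and the carbonyl on the other could assist the cleavage, but that this help could not pay the intrinsic cost. The forecaster concluded that the transition state should lie close to the product. It expected the carbon-carbon bond to be well extended there and the new carbon-nitrogen contact at the amino-bearing carbon to be substantially made. It also expected a very large barrier.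

We turn to the geometry of the saddle point, where the reacting atoms C2, N7, N9 and C8 form a ring of four atoms. We start with the bond that has to go, and the optimised structure has a C2-C8 distance of 2.32 Å at the transition state. The forecast of 2.20 Å for C2-C8 came out 0.12 Å too short, which counts as a hit. Across the four-membered ring we then find a C2-N7 distance of 2.07 Å. On that contact, the forecast of 1.65 Å for C2-N7 came out 0.42 Å too short. The other new bond is a separate matter: C8-N9 at the transition state, 1.64 Å, is shorter than C2-N7, 2.07 Å.

How far has each bond come? One convention before we answer: bond orders are Wiberg bond orders in the IAO basis and charges are IAO charges, at B3LYP-D3(BJ)/def2-SVP. By that count, C2-C8 has covered 76% of the way to its product bond order at the transition state, while C2-N7 has covered 33% of the way to its product bond order. For the carbonyl side, C8-N9 has covered 49% of the way to its product bond order. Averaging over them, the three forming and breaking bonds have made 53% of their change in bond order on average. As to where the saddle point sits on the path, the blind forecast that the transition state would be late does not hold: the transition state is central.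

What remains is the height of the climb. We fix the bookkeeping once: what follows is electronic energy at ωB97M-V/def2-TZVP on geometries from B3LYP-D3(BJ)/def2-SVP in the gas phase wherever nothing else is named, with each barrier counted from the minimum at the reactant end of the path. In the calculation this step has a 98.1 kcal/mol barrier in electronic energy above the minimum at the reactant end of the path at ωB97M-V/def2-TZVP//B3LYP-D3(BJ)/def2-SVP in the gas phase. The blind forecast of 75.0 kcal/mol for the barrier in electronic energy above the minimum at the reactant end of the path at ωB97M-V/def2-TZVP//B3LYP-D3(BJ)/def2-SVP in the gas phase came out 23.1 kcal/mol too low.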